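Which bonds have to be made and broken in `CCCC[C@H:9]([CH3:8])[O:4][C:1](SC)=[S:2]>>CCCC[CH:9]=[CH2:8].CS[C:1](=[O:4])[SH:2]`? One bond forms, H8-S2, and two break, H8-C8 and C9-O4. Reading the two sides of the drawing, C8-C9 rises to a double bond, O4-C1 rises to a double bond and C1-S2 drops to a single bond. H8 ends on S2, and O4 stays on C1. The step drawn here, read from left to right, is a Chugaev elimination.

What has to be known before any energy means anything? The geometry, to begin with. The saddle point and the minima on both sides were optimised at B3LYP-D3(BJ)/def2-SVP, and each further level in this account is a single point on those geometries. At the saddle point the reacting atoms form a ring of six atoms: H8, S2, C1, O4, C9 and C8. Two things stay open. How high is the barrier, and how much does that number differ from level to level? And how much does the reaction energy differ?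

A reader also has to know what is being counted: unless something else is named, barriers are counted from the reactant at its lowest located minimum and given in electronic energy, in the gas phase, at B3LYP-D3(BJ)/def2-SVP. The starting number is a barrier of 33.5 kcal/mol above the reactant at its lowest located minimum, in electronic energy at B3LYP-D3(BJ)/def2-SVP in the gas phase. A sceptic asks for the same saddle point at other levels. Change the functional, keep the basis set, and the calculation has a barrier of 36.3 kcal/mol above the reactant at its lowest located minimum, in electronic energy at PBE0-D3(BJ)/def2-SVP//B3LYP-D3(BJ)/def2-SVP in the gas phase. With that same functional on another basis set, the figure is a barrier of 35.0 kcal/mol above the reactant at its lowest located minimum, in electronic energy at PBE0-D3(BJ)/def2-TZVP//B3LYP-D3(BJ)/def2-SVP in the gas phase. What does a further functional bring? It brings a barrier of 39.4 kcal/mol above the reactant at its lowest located minimum, in electronic energy at M06-2X/6-311+G(d,p)//B3LYP-D3(BJ)/def2-SVP in the gas phase. On another basis set, that functional stands at a barrier of 40.8 kcal/mol above the reactant at its lowest located minimum, in electronic energy at M06-2X/def2-TZVP//B3LYP-D3(BJ)/def2-SVP in the gas phase. One functional remains, and it offers a barrier of 35.8 kcal/mol above the reactant at its lowest located minimum, in electronic energy at ωB97X-D/6-311+G(d,p)//B3LYP-D3(BJ)/def2-SVP in the gas phase.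

What of the two ends of the step? The geometry's own level has a reaction energy of 15.2 kcal/mol between the separate, relaxed molecules of the two sides, in electronic energy at B3LYP-D3(BJ)/def2-SVP in the gas phase. Beside it stand a reaction energy of 19.2 kcal/mol between the separate, relaxed molecules of the two sides, in electronic energy at PBE0-D3(BJ)/def2-SVP//B3LYP-D3(BJ)/def2-SVP in the gas phase and a reaction energy of 14.7 kcal/mol between the separate, relaxed molecules of the two sides, in electronic energy at PBE0-D3(BJ)/def2-TZVP//B3LYP-D3(BJ)/def2-SVP in the gas phase. The next pair is a reaction energy of 14.5 kcal/mol between the separate, relaxed molecules of the two sides, in electronic energy at M06-2X/6-311+G(d,p)//B3LYP-D3(BJ)/def2-SVP in the gas phase and a reaction energy of 13.7 kcal/mol between the separate, relaxed molecules of the two sides, in electronic energy at M06-2X/def2-TZVP//B3LYP-D3(BJ)/def2-SVP in the gas phase. The remaining entry is a reaction energy of 11.8 kcal/mol between the separate, relaxed molecules of the two sides, in electronic energy at ωB97X-D/6-311+G(d,p)//B3LYP-D3(BJ)/def2-SVP in the gas phase.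

One question is left for the barrier: how far does each single point stand from the geometry's own level? Take them in the same order. To begin with, in electronic energy in the gas phase, the change from B3LYP-D3(BJ)/def2-SVP to PBE0-D3(BJ)/def2-SVP//B3LYP-D3(BJ)/def2-SVP raises the barrier, counted from the reactant at its lowest located minimum, by 2.8 kcal/mol. For the same functional on its other basis set, in electronic energy in the gas phase, the change from B3LYP-D3(BJ)/def2-SVP to PBE0-D3(BJ)/def2-TZVP//B3LYP-D3(BJ)/def2-SVP raises the barrier, counted from the reactant at its lowest located minimum, by 1.5 kcal/mol. Turning to the next functional, in electronic energy in the gas phase, the change from B3LYP-D3(BJ)/def2-SVP to M06-2X/6-311+G(d,p)//B3LYP-D3(BJ)/def2-SVP raises the barrier, counted from the reactant at its lowest located minimum, by 5.9 kcal/mol. On its other basis set, in electronic energy in the gas phase, the change from B3LYP-D3(BJ)/def2-SVP to M06-2X/def2-TZVP//B3LYP-D3(BJ)/def2-SVP raises the barrier, counted from the reactant at its lowest located minimum, by 7.3 kcal/mol. For the remaining functional, in electronic energy in the gas phase, the change from B3LYP-D3(BJ)/def2-SVP to ωB97X-D/6-311+G(d,p)//B3LYP-D3(BJ)/def2-SVP raises the barrier, counted from the reactant at its lowest located minimum, by 2.3 kcal/mol.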